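`C[BH-:9](C)[O+:5]=[CH:7]Cc1cccc(C(F)(F)F)c1`

Reactant end of the path, every bond still as drawn on the left. B9 carries two methyl groups and H9 and is joined to O5. Formal charges: minus on B9, plus on O5. O5 is double-bonded to C7. C7 holds one hydrogen of its own and a methylene group, and that methylene group leads to a benzene ring with a trifluoromethyl group in the meta position. The ring and the trifluoromethyl group stay as they are on both sides of the arrow. The step with its labels: `C[BH-:9](C)[O+:5]=[CH:7]Cc1cccc(C(F)(F)F)c1>>C[B:9](C)[O:5][CH2:7]Cc1cccc(C(F)(F)F)c1`. The step drawn here, read from left to right, is a hydride shift from boron to carbon in the Lewis adduct of a borane and a carbonyl compound.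

Reading the two sides against each other, H9 moves from B9 to C7. H9-C7 forms and B9-H9 breaks, one bond each way, and both involve H9. C7-O5 drops to a single bond. B9-O5 is drawn single on both sides. On the right B9 has three neighbours, the two methyl carbons and O5, and neither formal charge is left. C7 on the right holds two hydrogens, H9 among them, plus O5 and the methylene group. What I want from the path is a place and a height for the transition state, and a view of H9 on both sides of it.

Conventions for later me: barriers are counted from the minimum at the reactant end of the path; unless something else is named they are given in electronic energy, in the gas phase, at B3LYP-D3(BJ)/def2-SVP. Also for later me: the charges are IAO charges and the bond orders are of Wiberg's kind, in the IAO basis.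

Where on the path does the transition state lie? The transition state comes at 19% of the stretch of the path in which the bonds change. How far have the bond changes come there? Judged by how far the bond changes have come, the transition state is early. The atoms to look at there are H9, B9 and C7: at 19% of the stretch of the path in which the bonds change the electronic energy at B3LYP-D3(BJ)/def2-SVP in the gas phase is 10.6 kcal/mol above the minimum at the reactant end of the path, with H9-C7 at 1.92 Å (bond order 0.10), B9-H9 at 1.25 Å (0.80).

And how high is the barrier? The calculation gives a barrier in electronic energy above the minimum at the reactant end of the path at B3LYP-D3(BJ)/def2-SVP in the gas phase that comes to 10.6 kcal/mol. Beside it stands a barrier in electronic energy above the minimum at the reactant end of the path at ωB97M-V/def2-TZVP//B3LYP-D3(BJ)/def2-SVP in the gas phase that comes to 9.4 kcal/mol. The path runs in one stage.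

What do H9-C7 and B9-H9 look like on the far side of the barrier? At 99% of the stretch of the path in which the bonds change the electronic energy at B3LYP-D3(BJ)/def2-SVP in the gas phase is 25.3 kcal/mol below the minimum at the reactant end of the path, with H9-C7 at 1.12 Å (bond order 0.88), B9-H9 at 1.98 Å (0.04).

At 99% of that stretch the path is not yet at its end: the energy there lies 22.3 kcal/mol above the minimum at the product end of the path. The step comes with a -47.6 kcal/mol reaction energy in electronic energy between the minima at the two ends of the path at B3LYP-D3(BJ)/def2-SVP in the gas phase.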